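In `CC(C)[C:6]([C:5](C)=[CH2:7])=[N+:3]=[N-:9]>>CC(C)[C:6]1=[C:5](C)[CH2:7][N:9]=[N:3]1`, an isopropyl group sits on C6 and a methyl group on C5, and C7 is a methylene end with two hydrogens. As drawn, from left to right, this step is a 1,5-electrocyclisation of a vinyldiazo compound to a 3H-pyrazole. The reactant `[CH2:7]=[C:5](C)[C:6](=[N+:3]=[N-:9])C(C)C` is an open chain: C6 carries the diazo group, with a formal positive charge on N3 and a formal negative charge on N9, and C5 is the inner carbon of the vinyl group, joined to C7 by a double bond. The product `C[C:5]1=[C:6](C(C)C)[N:3]=[N:9][CH2:7]1` is a five-membered ring with two neighbouring nitrogens and no formal charge. C7-N9 forms between the methylene end and the terminal nitrogen, and it is the one new bond. No bond is lost. C5-C6 rises to a double bond. C7-C5 drops to a single bond, and C6-N3 drops to a single bond. By reaction energy is meant the difference between the reactant and the product, each at its lowest located minimum; the geometries come from B3LYP-D3(BJ)/def2-SVP and stay the same at both levels; all energies are electronic energies in the gas phase. This step's reaction energy reads -9.7 kcal/mol at B3LYP-D3(BJ)/def2-SVP and -16.5 kcal/mol at ωB97M-V/def2-TZVP: the reaction energy shifts by -6.8 kcal/mol. Over 97 counted steps of this class, the median shift is -6.7 kcal/mol, with eight of ten between -7.8 kcal/mol and -5.7 kcal/mol; this step is among those counted and lies inside that span. As to a further step of the class, the reaction energy at ωB97M-V/def2-TZVP is estimated as the one at B3LYP-D3(BJ)/def2-SVP less 6.7 kcal/mol, usually to within 1.1 kcal/mol, as far as that span reaches from the median; the margin tells how well the one level can stand in for the other in this class, not how accurate either is. On this step: -9.7 kcal/mol less 6.7 kcal/mol gives -16.4 kcal/mol, against -16.5 kcal/mol at ωB97M-V/def2-TZVP; the difference, 0.1 kcal/mol, is inside the margin.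

How often such an estimate holds was counted on some computed cases of the class; for further cases it may hold less often.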